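`c1coc(/[CH:3]=[CH:7]/[CH:8]=[CH2:6])c1.O=C(C(F)(F)F)[CH:2]=[CH2:1]`

The ring to watch holds six atoms at the saddle point, C3, C7, C8, C6, C2 and C1, and the reaction as drawn carries their labels: `c1coc(/[CH:3]=[CH:7]/[CH:8]=[CH2:6])c1.O=C(C(F)(F)F)[CH:2]=[CH2:1]>>O=C(C(F)(F)F)[C@@H:2]1[CH2:6][CH:8]=[CH:7][C@H:3](c2ccco2)[CH2:1]1`. As drawn, from left to right, this step is a Diels-Alder reaction. Four of the six, C3, C7, C8 and C6, make up the open chain of the first reactant, with the furan ring on C3 and a methylene end at C6. In the second reactant, C2 carries the trifluoroacetyl group and C1 is the methylene end of the double bond C2-C1. Two bonds form, C6-C2 and C3-C1. C7-C3, C6-C8 and C2-C1 each drop to a single bond, and C8-C7 rises to a double bond. The transition state in the calculation is endo, with the carbonyl of the trifluoroacetyl group s-cis to the double bond C2-C1.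

The saddle point and the minima on both sides were optimised at B3LYP-D3(BJ)/def2-SVP, and every other level in this discussion is a single point on those structures. How high is the barrier at the level of that optimisation, what reaction energy comes with it, and how far do the numbers differ at the other levels?

The setting, unless another is named: electronic energy, B3LYP-D3(BJ)/def2-SVP, the gas phase, with a barrier measured from the separated molecules. For the optimised structures, the calculation gives an 8.4 kcal/mol barrier above the separated molecules, in electronic energy at B3LYP-D3(BJ)/def2-SVP in the gas phase. The step as a whole carries a reaction energy that comes to -38.7 kcal/mol between the separate, relaxed molecules of the two sides, in electronic energy at B3LYP-D3(BJ)/def2-SVP in the gas phase.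

Two further levels keep the functional of the optimisation and take another basis set. The first of them yields an 8.0 kcal/mol barrier above the separated molecules, in electronic energy at B3LYP-D3(BJ)/6-31G(d)//B3LYP-D3(BJ)/def2-SVP in the gas phase. For the step as a whole it yields a reaction energy that comes to -38.3 kcal/mol between the separate, relaxed molecules of the two sides, in electronic energy at B3LYP-D3(BJ)/6-31G(d)//B3LYP-D3(BJ)/def2-SVP in the gas phase. Set against B3LYP-D3(BJ)/def2-SVP, B3LYP-D3(BJ)/6-31G(d)//B3LYP-D3(BJ)/def2-SVP moves the barrier, counted from the separated molecules, by 0.4 kcal/mol: the two values count as about the same; both barriers are in electronic energy in the gas phase.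

The second of them brings a 12.8 kcal/mol barrier above the separated molecules, in electronic energy at B3LYP-D3(BJ)/def2-TZVP//B3LYP-D3(BJ)/def2-SVP in the gas phase. The same structures then carry a reaction energy that comes to -28.9 kcal/mol between the separate, relaxed molecules of the two sides, in electronic energy at B3LYP-D3(BJ)/def2-TZVP//B3LYP-D3(BJ)/def2-SVP in the gas phase. Set against B3LYP-D3(BJ)/def2-SVP, B3LYP-D3(BJ)/def2-TZVP//B3LYP-D3(BJ)/def2-SVP raises the barrier, counted from the separated molecules, by 4.4 kcal/mol; both barriers are in electronic energy in the gas phase.

The remaining level keeps the basis set of the optimisation and takes another functional. On the same structures it brings an 11.6 kcal/mol barrier above the separated molecules, in electronic energy at ωB97X-D/def2-SVP//B3LYP-D3(BJ)/def2-SVP in the gas phase. The step as a whole there carries a reaction energy that comes to -48.0 kcal/mol between the separate, relaxed molecules of the two sides, in electronic energy at ωB97X-D/def2-SVP//B3LYP-D3(BJ)/def2-SVP in the gas phase. Set against B3LYP-D3(BJ)/def2-SVP, ωB97X-D/def2-SVP//B3LYP-D3(BJ)/def2-SVP raises the barrier, counted from the separated molecules, by 3.2 kcal/mol; both barriers are in electronic energy in the gas phase. Outside that comparison, for steps much like this one the more reliable ωB97M-V/def2-TZVP puts the reaction energy about 11 kcal/mol lower than B3LYP-D3(BJ)/def2-TZVP does, which would make it about -40 kcal/mol for this step. ωB97M-V/def2-TZVP also gives this step a barrier of 14.1 kcal/mol.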